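Read off the drawn structures, the diene `Cl[C:5]1=[CH:1]CC[CH:9]=[CH:6]1` is a six-membered ring in which C1, C5, C6 and C9 carry the two double bonds. A chlorine sits on C5, one of the two inner carbons of that unit, while C1 and C9 each bear a hydrogen and are linked to one another through a chain of two methylene groups. The partner `[CH2:7]=[CH2:4]` carries nothing but hydrogens on C7 and C4. In the labelled form the step is `Cl[C:5]1=[CH:1]CC[CH:9]=[CH:6]1.[CH2:7]=[CH2:4]>>Cl[C:5]1=[CH:6][C@H:9]2CC[C@@H:1]1[CH2:7][CH2:4]2`. C1-C7 forms and C9-C4 forms, and the reacting atoms make up a ring of six at the transition state. C1-C5 drops to a single bond, C6-C9 drops to a single bond, C7-C4 drops to a single bond, and C5-C6 rises to a double bond, with the chlorine now on the one remaining alkene of a bicyclic product, `ClC1=C[C@H]2CC[C@@H]1CC2`.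

How high is the saddle point of this step, and how does the answer depend on what is meant by the barrier? A convention is needed before any value is quoted: unless something else is named, an energy here is an electronic energy at ωB97M-V/def2-TZVP on geometries from B3LYP-D3(BJ)/def2-SVP in the gas phase, and a barrier is counted from the separated molecules. On that footing the calculation gives a barrier of 21.7 kcal/mol in electronic energy above the separated molecules at ωB97M-V/def2-TZVP//B3LYP-D3(BJ)/def2-SVP in the gas phase.

The kind of energy is varied next. With the vibrational ground state included, the same saddle point has a barrier of 24.0 kcal/mol in electronic energy with zero-point energy above the separated molecules at ωB97M-V/def2-TZVP//B3LYP-D3(BJ)/def2-SVP in the gas phase. The enthalpy of activation is the difference in heat content between the saddle point and the starting molecules, thermal contributions included. For this step it appears as a barrier of 22.9 kcal/mol in enthalpy above the separated molecules at ωB97M-V/def2-TZVP//B3LYP-D3(BJ)/def2-SVP in the gas phase. What does the free energy make of it? The harmonic treatment yields a barrier of 35.4 kcal/mol in free energy (harmonic, 1 atm) above the separated molecules at ωB97M-V/def2-TZVP//B3LYP-D3(BJ)/def2-SVP in the gas phase, and as a shift, going from electronic energy to free energy (harmonic, 1 atm) at B3LYP-D3(BJ)/def2-SVP in the gas phase raises the barrier, counted from the separated molecules, by 13.6 kcal/mol. Treating the low modes differently leads to a barrier of 35.5 kcal/mol in free energy (low modes after Grimme, 1 atm) above the separated molecules at ωB97M-V/def2-TZVP//B3LYP-D3(BJ)/def2-SVP in the gas phase. With the other standard state the computed value is a barrier of 33.5 kcal/mol in free energy (harmonic, 1 M) above the separated molecules at ωB97M-V/def2-TZVP//B3LYP-D3(BJ)/def2-SVP in the gas phase.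

The remaining variable is the level of theory applied to unchanged geometries. Here, with the saddle point and the minima on both sides kept as optimised at B3LYP-D3(BJ)/def2-SVP, the barrier in electronic energy above the separated molecules in the gas phase comes to 15.3 kcal/mol at B3LYP-D3(BJ)/def2-SVP, 14.9 kcal/mol at B3LYP-D3(BJ)/6-31G(d), 19.8 kcal/mol at ωB97X-D/def2-SVP, 22.8 kcal/mol at ωB97X-D/def2-TZVP and 21.7 kcal/mol at ωB97M-V/def2-TZVP. Expressed as shifts against the level of the geometries, set against B3LYP-D3(BJ)/def2-SVP, B3LYP-D3(BJ)/6-31G(d)//B3LYP-D3(BJ)/def2-SVP moves the barrier, counted from the separated molecules, by 0.4 kcal/mol, which counts as about the same, both in electronic energy in the gas phase. For the second functional in the same basis, set against B3LYP-D3(BJ)/def2-SVP, ωB97X-D/def2-SVP//B3LYP-D3(BJ)/def2-SVP raises the barrier, counted from the separated molecules, by 4.5 kcal/mol, both in electronic energy in the gas phase. Finally, set against B3LYP-D3(BJ)/def2-SVP, ωB97X-D/def2-TZVP//B3LYP-D3(BJ)/def2-SVP raises the barrier, counted from the separated molecules, by 7.5 kcal/mol, both in electronic energy in the gas phase.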